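Notes to self on this one step. All the forecaster could see were the structures, the bonds that change, the level and the medium; every number of the calculation stayed hidden from it. The step as drawn: `COc1cccc[n:1]1.COC(=O)[CH2:2][Cl:7]>>COC(=O)[CH2:2][n+:1]1ccccc1OC.[Cl-:7]`. As drawn, from left to right, this step is a Menshutkin-type alkylation of an azine at nitrogen by an alkyl halide. Partner A is `COc1cccc[n:1]1`, which bears N1, and partner B is `COC(=O)[CH2:2][Cl:7]`, which bears C2 and Cl7.

Reading the drawing: N1 is the ring nitrogen of partner A, and the ring carbon next to it bears the methoxy group. C2 is the methylene carbon of partner B, joined to the ester carbonyl carbon on one side and to Cl7 on the other. N1-C2 forms and C2-Cl7 breaks. N1 carries a formal positive charge in the product, and Cl7 leaves as an anion.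

The forecaster reasoned that the ester carbonyl on C2 would make the substitution easier. It thought the methoxy group would help the nitrogen by donating into the ring. It also reasoned that the position of that group beside N1 and the inductive pull of its oxygen would largely cancel that help. The forecaster concluded that partner A would be an ordinary nucleophile. The forecaster guessed a value for the barrier from that balance. For the geometry, the forecaster expected C2-Cl7 to be stretched well past its normal length at the transition state. It expected N1-C2 to be still long there, since a neutral nitrogen would need a close approach to build bond order. The forecaster reasoned that bond breaking and bond formation would be about equally advanced. It concluded that the transition state would be central.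

Now the calculation, geometry first. The path starts from a C2-Cl7 distance of 1.81 Å at the reactant end of the path. The saddle point has a C2-Cl7 distance of 2.29 Å at the transition state. The forecast of 2.35 Å for C2-Cl7 was 0.06 Å too long, which counts as a hit. On the nitrogen side the optimised structure has an N1-C2 distance of 2.13 Å, and the forecast of 2.10 Å for N1-C2 was 0.03 Å too short, which counts as a hit. That bond finishes with an N1-C2 distance of 1.47 Å at the product end of the path. Back at the saddle point, the three reacting atoms stand at an angle N1-C2-Cl7 of 178° at the transition state.

Next, how far the bonds have come. Bond orders are Wiberg bond orders in the IAO basis and charges are IAO charges, at B3LYP-D3(BJ)/ma-def2-SVP (with p functions on hydrogen). The saddle point carries an N1-C2 bond order of 0.33 at the transition state and a C2-Cl7 bond order of 0.48. N1-C2 has made 34% of its change in bond order, and C2-Cl7 has made 51% of its change in bond order. On average the two forming and breaking bonds stand at 43% of their change in bond order. The blind forecast that the transition state would be central holds: the saddle point is central. Along the path the bonds change in one stage.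

Charges go in pairs, reactant end beside saddle point. Cl7 carries -0.12 e on Cl7 at the reactant end of the path, then -0.57 e on Cl7 at the transition state. For N1 the pair runs -0.35 e on N1 at the reactant end of the path, then -0.21 e on N1 at the transition state. For C2 it runs -0.27 e on C2 at the reactant end of the path, then -0.13 e on C2 at the transition state. On the frontier orbitals of the two partners, the gap from the HOMO of partner A to the LUMO of partner B at B3LYP-D3(BJ)/ma-def2-SVP (with p functions on hydrogen), 6.2 eV, is smaller than the gap from the HOMO of partner B to the LUMO of partner A at B3LYP-D3(BJ)/ma-def2-SVP (with p functions on hydrogen), 7.0 eV.

Energies come last. Unless something else is named, an energy here is a free energy (low modes after Grimme, 1 M) at ωB97M-V/def2-TZVP on geometries from B3LYP-D3(BJ)/ma-def2-SVP (with p functions on hydrogen) in a conductor-like polarizable continuum model of acetonitrile, and a barrier is counted from the complex of the two partners; the geometries were optimised in that medium too. Next, the cost by partner. The electronic distortion energy of partner B at B3LYP-D3(BJ)/ma-def2-SVP (with p functions on hydrogen) in a conductor-like polarizable continuum model of acetonitrile, 23.6 kcal/mol, is larger than that of partner A, 1.5 kcal/mol. Against that stands an electronic interaction energy of -14.7 kcal/mol between the two distorted partners at the transition state at B3LYP-D3(BJ)/ma-def2-SVP (with p functions on hydrogen) in a conductor-like polarizable continuum model of acetonitrile. The step as a whole comes to a reaction energy of -10.0 kcal/mol in free energy (low modes after Grimme, 1 M) between the minima at the two ends of the path at ωB97M-V/def2-TZVP//B3LYP-D3(BJ)/ma-def2-SVP (with p functions on hydrogen) in a conductor-like polarizable continuum model of acetonitrile. Finally the climb itself, level by level. The barrier in free energy (low modes after Grimme, 1 M) above the complex of the two partners in a conductor-like polarizable continuum model of acetonitrile, always with the saddle point and the minima on both sides as optimised at B3LYP-D3(BJ)/ma-def2-SVP (with p functions on hydrogen), comes to 15.5 kcal/mol at B3LYP-D3(BJ)/ma-def2-SVP (with p functions on hydrogen), 23.0 kcal/mol at M06-2X/def2-TZVP, 20.2 kcal/mol at PBE0-D3(BJ)/def2-TZVP, 23.3 kcal/mol at ωB97X-D/def2-TZVP and 22.9 kcal/mol at ωB97M-V/def2-TZVP. The blind forecast of 23.0 kcal/mol for the barrier in free energy (low modes after Grimme, 1 M) above the complex of the two partners at ωB97M-V/def2-TZVP//B3LYP-D3(BJ)/ma-def2-SVP (with p functions on hydrogen) in a conductor-like polarizable continuum model of acetonitrile was 0.1 kcal/mol too high, which counts as a hit.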